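`C[C@@H:8]1O[C@@:3]1(O)[C@H:1](O)[CH:2]=O>>C[C@H:8](O/[C:3](O)=[CH:1]/O)[CH:2]=O` is the first reaction, and `C=C/[C:6](O)=[CH:5]/[NH2:4]>>C=C[CH:6](O)[C-:5]=[NH2+:4]` is the second reaction. Do the two barriers keep their order, and do they keep their distance from each other, on the way from electronic energy to free energy?

Before any energy is worth reading, it has to be known what each molecule is and what happens to it. Take the first reaction and its starting molecule, `C[C@@H:8]1O[C@@:3]1(O)[C@H:1](O)[CH:2]=O`. It holds a ring of three atoms, an epoxide, made of C8, an oxygen and C3. C8 bears a methyl group and a hydrogen. C3 bears a hydroxyl group and is joined to C1. C1 bears another hydroxyl group, a hydrogen and the aldehyde carbon C2. Which bonds have to change to reach `C[C@H:8](O/[C:3](O)=[CH:1]/O)[CH:2]=O`? The aldehyde carbon gives up its place on C1 and takes a place on C8: C1-C2 breaks and C8-C2 forms. The carbon-carbon side of the epoxide opens: C3-C8 breaks, while the oxygen stays bonded to both carbons and becomes the bridge of an ether. C3-C1 rises to a double bond. One bond forms and two break. At the transition state the reacting atoms form a ring of four atoms. What is there at the end that was not there at the start? There is an open chain in place of the three-membered ring, a pair of alkene carbons with a hydroxyl group on each, and an aldehyde group on the carbon that bears the methyl group.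

Now the second reaction, which starts from `C=C/[C:6](O)=[CH:5]/[NH2:4]`. This molecule is an open chain throughout. C6 bears a vinyl group and a hydroxyl group and is drawn with a double bond to C5. C5 bears the hydrogen H5 and the amino nitrogen N4. What moves? A hydrogen goes from one carbon to its neighbour: C5-H5 breaks and C6-H5 forms. C6-C5 drops to a single bond, and N4-C5 rises to a double bond. One bond forms and one breaks. In `C=C[CH:6](O)[C-:5]=[NH2+:4]` C6 has four single bonds, C5 keeps two neighbours and has a formal negative charge, and N4 carries a formal positive charge. Three of the four named atoms form a ring at the transition state, and a bond that changes lies outside it.

Where are the two alike, read off the drawings? In each, a group leaves one carbon and ends on another carbon of the same molecule, and bonds next to it change between single and double. Each molecule bears a hydroxyl group on one of its labelled carbons. Where do they part? The group that moves is an aldehyde carbon with its oxygen and hydrogen in the first reaction and a bare hydrogen atom in the second reaction. The first reaction opens a ring, and the second reaction has none to open. The first reaction ends in a molecule drawn free of formal charges, and the second reaction ends in one with a pair of them. Nitrogen is present in the second reaction alone. A double bond between labelled carbons is new at the end of the first reaction and gone at the end of the second reaction. The two differ in many things, then; which point does this comparison pick out? On the points counted here, in the second reaction a hydrogen is among the atoms whose bonds form or break, in the first reaction none is; both start from one molecule and end as one.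

What must be fixed before a barrier is named?

All barriers here stand at ωB97M-V/def2-TZVP on geometries from B3LYP-D3(BJ)/def2-SVP in the gas phase; each barrier is counted from the minimum at the reactant end of the path. And where do the terms beyond the electronic energy come from? The frequencies at B3LYP-D3(BJ)/def2-SVP give the zero-point and thermal terms; the temperature is 298.15 K. From electronic energy to free energy, the first reaction's barrier in kcal/mol reads 52.6, 51.6 (zero-point energy added), 51.0 (enthalpy), 52.5 (free energy, harmonic, 1 atm), 52.3 (free energy, low modes after Grimme, 1 M). For the second reaction, in kcal/mol: 56.9 in electronic energy, 53.9 with zero-point energy, 53.7 as an enthalpy, 54.1 as a free energy (harmonic, 1 atm), 54.1 as a free energy (low modes after Grimme, 1 M).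

What does each step along the way do to each reaction? In the computed frequencies, zero-point energy shifts the second reaction's barrier by -3.0 kcal/mol and the first reaction's by -1.0 kcal/mol; 2.0 kcal/mol lies between the two steps, and the lower one is the second reaction's. And the step that follows the enthalpy? There, from enthalpy to free energy (harmonic, 1 atm) the first reaction's barrier shifts by +1.5 kcal/mol and the second reaction's by +0.4 kcal/mol; 1.1 kcal/mol lies between the two steps, and the higher one is the first reaction's.

Are these zero-point steps out of the ordinary for reactions of their kind? Set beside other computed reactions, the first reaction's zero-point step, -1.0 kcal/mol, lies between the first and the last tenth of the 4,051 computed reactions from one molecule with no hydrogen among the atoms whose bonds form or break: median -1.8 kcal/mol, first and last tenth -3.3 kcal/mol and -0.8 kcal/mol. Likewise, the second reaction's zero-point step, -3.0 kcal/mol, lies between the first and the last tenth of the 2,900 computed reactions from one molecule with a hydrogen among the atoms whose bonds form or break: median -3.7 kcal/mol, first and last tenth -5.5 kcal/mol and -2.6 kcal/mol.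

What does the change of standard state do? A move of the standard state from 1 atm to 1 M changes neither free-energy barrier: one species goes in and one saddle point comes out in each reaction.

Now the opening question can be taken up: the second reaction's barrier is the higher in both: by 4.3 kcal/mol in electronic energy and by 1.8 kcal/mol in free energy (low modes after Grimme, 1 M), a gap narrower by 2.5 kcal/mol. How often does the zero-point step fall this way in such pairs? By the count over computed pairs, the zero-point step is the lower where a hydrogen is among the atoms whose bonds form or break, as in 81 of 100 pairs of this kind.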